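The question is which bonds change in the step `CC[C:5]1=[C:4](C(=O)OC)[C@:8]2(C)[N:7]=[N:2][C@H:10]1[N:1]=[N:3]2>>CC[c:5]1[cH:10][n:2][n:7][c:8](C)[c:4]1C(=O)OC.[N:1]#[N:3]` and what sits at their atoms. C8 and C10 are the bridgehead carbons of the bicyclic reactant. C8 carries a methyl group and is bonded to C4, N7 and N3; C10 carries one hydrogen and is bonded to C5, N2 and N1. Next to C8 stands C4 with the methyl ester group, and next to C10 stands C5 with the ethyl group. Three bridges of two atoms each link the bridgeheads: C4 and C5, N7 and N2, N3 and N1. Each bridge is drawn with a double bond, and any two bridges make up a six-membered ring with C8 and C10. As drawn, from left to right, this step is a retro-Diels-Alder loss of dinitrogen from the bicyclic adduct of an azine and an alkyne. Two bonds break, C8-N3 and N1-C10, and no pair of atoms that stood apart becomes bonded. N3 and N1 leave as dinitrogen, `[N:1]#[N:3]`, and N3-N1 rises to a triple bond. The other product is `CC[c:5]1[cH:10][n:2][n:7][c:8](C)[c:4]1C(=O)OC`: its new ring is six-membered and holds two adjacent nitrogens, N2 and N7. In this ring C8-N7, C10-N2, C8-C4 and C10-C5 gain double-bond character, and N2-N7 and C4-C5 lose double-bond character. C8 now bears its methyl group between C4 and N7, and C10 bears its hydrogen between C5 and N2. One level throughout, B3LYP-D3(BJ)/def2-SVP, geometries and harmonic frequencies included; 298.15 K, an ideal gas at 1 atm; in this class one molecule passes through the saddle point; each barrier is taken from the reactant at its lowest located minimum. The Gibbs free energy of activation is the electronic barrier plus the changes in zero-point energy and thermal enthalpy, plus the entropy term, which is minus the temperature times the change in entropy. On this step a correction of -0.8 kcal/mol links the electronic barrier, 1.3 kcal/mol, to the barrier in free energy, 0.5 kcal/mol. 53 steps of the class are counted: their median correction is -0.8 kcal/mol, and four of five run from -1.0 kcal/mol to -0.7 kcal/mol; this step's correction lies inside that range. Expect a further step's barrier in free energy to be its electronic barrier less 0.8 kcal/mol, with a margin of 0.2 kcal/mol, as in at least four of five counted steps of the class. 1.3 kcal/mol less 0.8 kcal/mol leaves 0.5 kcal/mol; computed: 0.5 kcal/mol; the gap, 0.0 kcal/mol, lies inside the margin.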